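Both sides of each step keep the same atoms, the same bonds and the same drawing; only the arrangement in space around one carbon-nitrogen link alters. Each shows a turn around the bond from carbon to nitrogen in an N-aryl amide. An answer to this question starts from the drawings, taking each amide in turn and naming the atoms at its pivot. Structures and energies are those of OrbMol v2, a neural network potential.

First comes `CCc1n[nH:5][c:2]([NH:3][C:7](C(Nc2ccc(Cl)c(F)c2)=[O:6])=[O:1])c1CC`, compound P. Its pivot joins N3, which holds H3 and the pyrazole carbon C2, to C7, which holds O1 and a second carbonyl carbon bearing O6. That second carbonyl leads through a further nitrogen to a benzene ring with chlorine and fluorine, while H5 sits on the pyrazole nitrogen adjacent to C2 and ethyl groups occupy the two remaining ring carbons. C2 and H3 of compound P trade places: C2 is on the side of O1 at the outset, H3 at the finish. C7-N3 of compound P is 1.34 Å at the outset, 1.42 Å at the top and 1.36 Å at the finish. H5···O1 of compound P is 2.2 Å at the outset, 2.7 Å at the top and 4.7 Å at the finish. H3···O6 of compound P reads 3.4 Å at the top, against 2.2 Å at the outset and 3.8 Å at the finish. C2-N3 of compound P turns as well on the way.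

Next stands `Cc1ccnc(C)[c:12]1[NH:14][C:8]([C@@H:9]1CCC[N:10]1S(=O)(=O)c1cccc2cccnc12)=[O:11]`, compound Q. Here N14 holds H14 and C12, a pyridine carbon flanked by two methyl-bearing ring carbons, while C8 holds O11 and C9. C9 belongs to a saturated five-membered ring, and the ring nitrogen N10 carries a sulfonyl group leading to a quinoline. At the outset C12 of compound Q stands on the side of O11, and at the finish H14 does. C8-N14 of compound Q moves from 1.36 Å through 1.44 Å at the top to 1.37 Å. H14···N10 of compound Q reads 3.4 Å at the top, against 2.2 Å at the outset and 3.9 Å at the finish. A turn about C12-N14 of compound Q comes with the motion. The group joined through C8-C9 of compound Q turns as well.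

Last stands `Cc1cc[c:17]([NH:15][C:16](c2cc3cc(Nc4nccc(-c5cccnc5)n4)ccc3[nH]2)=[O:19])c(C)c1`, compound R. N15 holds H15 and C17, a benzene carbon with a methyl group on one neighbouring carbon and a further methyl opposite, while C16 holds O19 and an indole carbon adjacent to the indole nitrogen. The far end of the indole carries an amino link to a pyrimidine bearing a pyridine. At the outset H15 of compound R stands on the side of O19, and at the finish C17 does. At the outset C16-N15 of compound R is 1.36 Å, at the top 1.44 Å, at the finish 1.36 Å. A turn about C17-N15 of compound R comes with the motion.

With the three pivots read, how do the barriers rank?

Values are gas-phase electronic energy, measured from the starting form. The first step takes a climb of 27.0 kcal/mol to the saddle point for compound P. Each barrier comes from one starting conformer only. The step of compound P ends 8.7 kcal/mol above its start. The calculation finds a 19.6 kcal/mol barrier for compound Q. The end of compound Q lies 4.1 kcal/mol above the start. The last step passes through a saddle point 14.4 kcal/mol above the start for compound R. Each molecule has a single computed saddle point here, and more may exist. End minus start of compound R comes to 0.4 kcal/mol, and the two count as level. OrbMol v2 stands in for ωB97M-V in def2-TZVPD. Setting the three climbs side by side gives the order asked for. Ranked by rising barrier: compound R, compound Q, compound P. One caution belongs with that order. These are different molecules, so a gap in barrier need not come from the axis alone.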